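Which bonds change in the step below, what does each reacting atom bear, and how far does the barrier of this step depend on the kind of calculation? In `C[Si](C)(C)[CH:5]=[N+:7]=[N-:2].C[C:3]#[C:6]Br>>C[Si](C)(C)[C@H:5]1[N:7]=[N:2][C:3](C)=[C:6]1Br`, C5 carries a trimethylsilyl group and one hydrogen, C3 carries a methyl group and C6 carries a bromine atom. The step drawn here, read from left to right, is a 1,3-dipolar cycloaddition of a diazo compound to an alkyne.

The diazo compound `C[Si](C)(C)[CH:5]=[N+:7]=[N-:2]` is an open chain of three reacting atoms, C5, N7 and N2. C5 is doubly bonded to N7, N7 is doubly bonded to N2, and the drawing puts a formal positive charge on N7 and a formal negative charge on N2. The silicon atom on C5 holds three methyl groups. The alkyne `C[C:3]#[C:6]Br` has C3 and C6 joined by a triple bond.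

Two bonds form, and they join the ends of the chain to the two alkyne carbons. C5-C6 forms between the silyl-bearing carbon and the bromine-bearing carbon. N2-C3 forms between the terminal nitrogen and the methyl-bearing carbon. C5-N7 drops to a single bond. C6-C3 drops to a double bond. N7-N2 is drawn as a double bond on both sides of the arrow. At the saddle point the reacting atoms form a ring of five atoms.

The product `C[C:3]1=[C:6](Br)[C@@H:5]([Si](C)(C)C)[N:7]=[N:2]1` is a five-membered ring with no formal charge on any atom. C5 is now a stereocentre, bearing the trimethylsilyl group and its hydrogen. C6 bears the bromine atom and C3 the methyl group, and N2 and N7 bear no substituent.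

On geometries from B3LYP-D3(BJ)/def2-SVP throughout: electronic energies in the gas phase, with barriers from the separated molecules. This step's barrier reads 19.7 kcal/mol at M06-2X/def2-TZVP and 17.7 kcal/mol at ωB97M-V/def2-TZVP, a move by -2.0 kcal/mol. In its class, 226 steps computed alike, the same change comes to -1.9 kcal/mol in the median and to between -2.4 kcal/mol and -1.4 kcal/mol in eight of ten: this step lies inside that span. For a next step of this class computed alike: add the class's median to the barrier at M06-2X/def2-TZVP and allow for 0.5 kcal/mol: so near the sum came to the barrier at ωB97M-V/def2-TZVP in eight of ten or more of these steps. Tried on this step: 17.8 kcal/mol expected, 17.7 kcal/mol found at ωB97M-V/def2-TZVP: off by 0.1 kcal/mol, inside the allowance.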